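Which bonds have to be made and broken in `[BH3-:7][NH3+:3].COC[N:5]=[C:9](C)C>>[BH2:7][NH2:3].COC[NH:5][CH:9](C)C`, and how does its barrier compare between two kinds of calculation?

The step drawn here, read from left to right, is a transfer of two hydrogens from an amine borane to an imine. Two bonds form, H3-N5 and H7-C9, and two break, H3-N3 and B7-H7. The amine borane `[BH3-:7][NH3+:3]` has three hydrogens on B7, which carries the formal minus charge, and three on N3, which carries the formal plus charge. The imine `COC[N:5]=[C:9](C)C` has a double bond between C9 and N5: C9 bears two methyl groups, and N5 bears a methylene group joined to a methoxy group. In the amine `COC[NH:5][CH:9](C)C`, C9-N5 drops to a single bond, N5 bears the former H3, and C9 bears the former H7 beside its two methyl groups. The other product, `[BH2:7][NH2:3]`, has two hydrogens on B7 and two on N3, with both formal charges gone.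

On geometries from B3LYP-D3(BJ)/def2-SVP throughout: electronic energies in the gas phase, with barriers from the separated molecules. This step's barrier is 9.2 kcal/mol at M06-2X/def2-TZVP and 10.9 kcal/mol at ωB97M-V/def2-TZVP: it moves by +1.7 kcal/mol. For that change the class's median is +1.6 kcal/mol over 73 steps computed alike; eight of ten lie between +1.0 kcal/mol and +2.2 kcal/mol; this step lies inside that span. For a next step computed alike expect the barrier at ωB97M-V/def2-TZVP within 0.6 kcal/mol of its barrier at M06-2X/def2-TZVP plus the class's median: the sum lay that near in eight of ten or more of the steps counted. Left as it stands, this step's 9.2 kcal/mol at M06-2X/def2-TZVP lies 1.7 kcal/mol from its barrier at ωB97M-V/def2-TZVP; with the median added the sum reads 10.8 kcal/mol and misses by 0.1 kcal/mol: within the allowance. This step belongs to the 73 steps counted.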